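`O=[c:2]1[o:4][c:7](-c2ccccc2Cl)[n:5][s:1]1>>O=[C:2]=[O:4].Clc1ccccc1[C:7]#[N+:5][S-:1]`

`COC(=O)c1ccc(-[c:7]2[n:5][s:1][c:2](=O)[o:4]2)cc1>>COC(=O)c1ccc([C:7]#[N+:5][S-:1])cc1.O=[C:2]=[O:4]`

The pair shown is made of two reactions of a single class: from left to right as drawn, a loss of carbon dioxide from a 1,3,4-oxathiazol-2-one to a nitrile sulfide each time.

The single change between the two structures is the aryl group: a 2-chlorophenyl group in the 2-chlorophenyl member, a 4-(methoxycarbonyl)phenyl group in the 4-(methoxycarbonyl)phenyl member. The left-hand side of each reaction is one neutral molecule with a five-membered ring. Its ring atoms run S1, C2, O4, C7, N5 and back to S1, and C2 also carries a carbonyl oxygen outside the ring. The right-hand side of each reaction is two molecules: carbon dioxide, made up of C2, O4 and the carbonyl oxygen, and an open chain of C7, N5 and S1 that bears the aryl group on C7. Two ring bonds are gone on the right-hand side, C7-O4 and S1-C2, and the ring with them. C2-O4 rises to a double bond. C7-N5, drawn double in the ring, is a triple bond in the chain, where N5 carries a formal positive charge and S1 a formal negative charge. On both sides of both reactions the changed group is bonded directly to C7, an atom whose bonds change. Within the 2-chlorophenyl group, the chlorine stands on the carbon next to the one bonded to C7; within the 4-(methoxycarbonyl)phenyl group, the ester group stands on the carbon opposite that one.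

A difference of 1.0 kcal/mol or less is too close to call; above that, the lower reaction energy is the more negative or less positive one; one definition serves both members: right-hand side less left-hand side, taken between the separate, relaxed molecules of the two sides; only the kind of energy changes; level and medium stay B3LYP-D3(BJ)/def2-SVP and the gas phase; neither kind of energy has structures of its own: structures and harmonic frequencies are those of B3LYP-D3(BJ)/def2-SVP; in the free energies the temperature is 298.15 K and each molecule is an ideal gas at 1 atm; two product molecules have more free motion than the one reactant had, and only the free energy counts that gain of entropy.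

Taken in electronic energy, the reaction energy is 10.4 kcal/mol in the 2-chlorophenyl member's case and 14.3 kcal/mol in the 4-(methoxycarbonyl)phenyl member's: the 2-chlorophenyl member is lower in reaction energy by 3.9 kcal/mol.

The reaction energies in free energy are -3.2 kcal/mol (the 2-chlorophenyl member) and 0.3 kcal/mol (the 4-(methoxycarbonyl)phenyl member); the 2-chlorophenyl member's reaction energy is the lower of the two, by 3.5 kcal/mol.

On paper, the 4-(methoxycarbonyl)phenyl member's reaction forwards and the 2-chlorophenyl member's backwards add up to an exchange, whose energy is the 4-(methoxycarbonyl)phenyl member's reaction energy less the 2-chlorophenyl member's.

Between electronic energy and free energy the shifts in reaction energy are -13.6 kcal/mol for the 2-chlorophenyl member, -14.0 kcal/mol for the 4-(methoxycarbonyl)phenyl member: the difference goes from +3.9 kcal/mol to +3.5 kcal/mol, a change of 0.4 kcal/mol.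

From 157 reactions of this class 189 pairs were formed and counted: 0.2 kcal/mol is the median size of a difference's change, 14.0 kcal/mol that of a reaction energy's shift; in eight pairs out of ten the change is 0.5 kcal/mol or less; ranking is possible in electronic energy for 50 pairs: in free energy the ranking comes out the same in 43, opposite in none, too close to call in 7; this pair was itself counted.

On a further pair from this class, carry the difference in electronic energy over unchanged; eight times out of ten the difference in free energy lies within 0.5 kcal/mol of that; of the 50 ranked pairs the ranking survives in 43; one reaction energy alone shifts by 14.0 kcal/mol in the median, at least double the 0.2 kcal/mol of a difference; the 0.5 kcal/mol reflects how the differences scatter, not how accurate the harmonic treatment is.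

In this pair the difference changes by 0.4 kcal/mol, within the rule's 0.5 kcal/mol; the 2-chlorophenyl member stays the lower member, in electronic energy and in free energy.

How often such an estimate holds was counted on some computed cases of the class; for further cases it may hold less often.

On the same geometries ωB97M-V/def2-TZVP gives electronic reaction energies of +17.9 kcal/mol for the 2-chlorophenyl member and +22.1 kcal/mol for the 4-(methoxycarbonyl)phenyl member. In free energy that makes +4.3 kcal/mol for the 2-chlorophenyl member, so the sign there depends on the level.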